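`CC[N:7]=[N+:4]=[N-:9].C[C:2]1=[CH:6]C1>>CC[N:7]1[N:4]=[N:9][C@:2]2(C)C[C@H:6]12`

`COC[N:7]=[N+:4]=[N-:9].C[C:2]1=[CH:6]C1>>COC[N:7]1[N:4]=[N:9][C@:2]2(C)C[C@H:6]12`

One class holds both reactions shown: taken from left to right as drawn, either one is a 1,3-dipolar cycloaddition of an azide to an alkene.

The ethyl member and the methoxymethyl member share one alkene, `C[C:2]1=[CH:6]C1`, a ring of three carbon atoms in which C2 carries a methyl group, C6 carries a hydrogen, and the double bond joins C2 to C6. The other molecule on each left-hand side is an organic azide, a chain of the three nitrogen atoms N7, N4 and N9, with a formal positive charge on N4 and a formal negative charge on N9. On each right-hand side stands one neutral bicyclic molecule: a five-membered ring of N7, N4, N9, C2 and C6, fused along C2-C6 to the three-membered ring. Two bonds form in both reactions, N7-C6 and N9-C2. N7-N4 drops to a single bond, C2-C6 drops to a single bond, and the formal charges are gone.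

The one group changed is the substituent on N7: ethyl in the ethyl member, methoxymethyl in the methoxymethyl member. On the left-hand side it sits on N7, the end of the azide chain; on the right-hand side it sits on N7 as a ring atom. The bonds of N7 change, so the group stands directly on a reacting atom on both sides. Its oxygen, present in the methoxymethyl member alone, is separated from N7 by one methylene carbon.

Neither kind of energy has structures of its own: structures and harmonic frequencies are those of B3LYP-D3(BJ)/def2-SVP; the level B3LYP-D3(BJ)/def2-SVP and the gas phase are common to the four reaction energies; right-hand side less left-hand side, taken between the separate, relaxed molecules of the two sides: that is either member's reaction energy; a difference of 1.0 kcal/mol or less is too close to call; above that, the lower reaction energy is the more negative or less positive one; a molecule's zero-point-corrected energy takes in, beside the electronic energy, the energy that its harmonic vibrations keep at absolute zero.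

In electronic energy the ethyl member shows a reaction energy of -52.6 kcal/mol, the methoxymethyl member one of -54.1 kcal/mol: the methoxymethyl member is lower in reaction energy by 1.5 kcal/mol.

The ethyl member has a reaction energy of -48.2 kcal/mol in the zero-point-corrected energy, the methoxymethyl member one of -49.5 kcal/mol; the two differ by 1.3 kcal/mol, with the methoxymethyl member the lower.

The methoxymethyl member's reaction energy less the ethyl member's equals the energy of an exchange on paper, in which the methoxymethyl member's reaction runs forwards and the ethyl member's backwards.

The step from electronic energy to the zero-point-corrected energy changes the reaction energy of the ethyl member by +4.4 kcal/mol and that of the methoxymethyl member by +4.6 kcal/mol; with its sign, the difference is -1.5 kcal/mol before and -1.3 kcal/mol after the change, 0.2 kcal/mol apart.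

For this class the count runs over 490 pairs, which draw on 505 reactions: the median shift of a reaction energy is 4.1 kcal/mol in size, the median change of a difference 0.2 kcal/mol; eight in ten differences change by 0.4 kcal/mol or less; 350 pairs can be ranked in electronic energy, and in the zero-point-corrected energy the ranking is unchanged in 336, reversed in none and lost, as too close, in 14; that count includes this pair.

For a pair of the class that was not counted, carry the difference in electronic energy over unchanged; eight times out of ten the difference in the zero-point-corrected energy lies within 0.4 kcal/mol of that; of the 350 ranked pairs the ranking survives in 336; for a single reaction energy the median shift is 4.1 kcal/mol, two times the difference's 0.2 kcal/mol or more; whether the harmonic treatment is right in itself, these counts do not say.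

The rule, applied to this pair, misses by 0.2 kcal/mol, within the 0.4 kcal/mol allowed; in electronic energy as in the zero-point-corrected energy, the lower reaction energy belongs to the methoxymethyl member.

How often such an estimate holds was counted on some computed cases of the class; for further cases it may hold less often.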